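The bond to be made in `CC[C:4](/[CH:6]=[N:2]/c1ccccc1Cl)=[N+:9]=[N-:3]>>CC[c:4]1[cH:6][n:2](-c2ccccc2Cl)[n:3][n:9]1` is N2-N3, between the imine nitrogen and the terminal nitrogen of the diazo unit, and no bond has to be broken. As drawn, from left to right, this step is a ring closure of an alpha-diazoimine to a 1,2,3-triazole. In the open-chain reactant, C4 carries an ethyl group, the diazo unit through N9, and C6, which has one hydrogen. C6 is joined to N2 by a double bond, and N2 bears a phenyl ring with a chlorine ortho to the nitrogen. N9 has a formal positive charge and N3 a formal negative charge. The chain N2, C6, C4, N9, N3 has five atoms, with N2 and N3 at its ends. Closing N2-N3 makes a five-membered ring with no formal charges. In the drawn product, N2-C6 and C4-N9 drop to single bonds, C6-C4 rises to a double bond, and N9-N3 stands as a double bond of the ring. N2 now bears the chlorinated phenyl ring and two ring neighbours, C6 a hydrogen and C4 the ethyl group, while N3 and N9 carry no substituent. B3LYP-D3(BJ)/def2-SVP, gas phase, for energies, geometries and harmonic frequencies alike; in this class one molecule passes through the saddle point, and both barriers count from the minimum at the reactant end of the path. At absolute zero the vibrations still hold energy, the zero-point energy; its change up to the saddle point corrects the electronic barrier. This step's barrier goes from 6.4 kcal/mol in electronic energy to 6.1 kcal/mol with zero-point energy: by -0.3 kcal/mol. 39 steps of the class are counted: their median correction is -0.2 kcal/mol, and four of five run from -0.3 kcal/mol to -0.1 kcal/mol; this step's correction lies at the lower end of that range. On a further step of the class take 0.2 kcal/mol off the electronic barrier and keep a margin of 0.1 kcal/mol: that held in at least four of five counted steps. Applied here the rule yields 6.2 kcal/mol, the calculation 6.1 kcal/mol; that leaves 0.1 kcal/mol, which is inside the margin.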